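Start with the bonds that have to change in `Cl[C:5]#[N+:4][O-:1].C[C@H](Br)[CH:3]=[O:7]>>C[C@H](Br)[C@H:3]1[O:1][N:4]=[C:5](Cl)[O:7]1`. C5-O7 forms and O1-C3 forms: those are the two new bonds. O7-C3, the carbonyl double bond, drops to a single bond. C5-N4 is drawn triple on the left and double on the right.

Now read the atoms. In the first molecule, C5 carries the chlorine and is triply bonded to N4, while N4 bears a formal plus charge and O1 a formal minus charge. In the second molecule, C3 is the carbonyl carbon, joined to O7 and to the carbon that holds the bromine and the methyl group. Follow the atoms round in the product: O1, N4, C5, O7, C3, and back to O1. The chain closes on itself, and the formal charges are gone from the drawing.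

As drawn, from left to right, this step is a 1,3-dipolar cycloaddition of a nitrile oxide to a carbonyl group.

What is still open? How high is the saddle point between these two ends? And when you say "the barrier", is that height fixed, or does it move with the way you count it? Any answer needs a convention. Here is the one for this lecture: barriers are counted from the separated molecules; unless something else is named they are given in electronic energy, in the gas phase, at ωB97M-V/def2-TZVP//B3LYP-D3(BJ)/def2-SVP. The calculation gives a barrier of 7.6 kcal/mol in electronic energy above the separated molecules at ωB97M-V/def2-TZVP//B3LYP-D3(BJ)/def2-SVP in the gas phase.

Is that the barrier, then? It is one correct figure for this saddle point, and you are about to meet others. Hold the optimised structures still and change only the level used for the energy. What do you get? With the saddle point and the minima on both sides kept as optimised at B3LYP-D3(BJ)/def2-SVP, the barrier in electronic energy above the separated molecules in the gas phase comes to 5.3 kcal/mol at B3LYP-D3(BJ)/def2-SVP, 6.1 kcal/mol at PBE0-D3(BJ)/def2-SVP, 9.2 kcal/mol at ωB97X-D/def2-SVP and 7.6 kcal/mol at ωB97M-V/def2-TZVP.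

Now take the level of the geometry as your yardstick. Set against B3LYP-D3(BJ)/def2-SVP, PBE0-D3(BJ)/def2-SVP//B3LYP-D3(BJ)/def2-SVP moves the barrier, counted from the separated molecules, by 0.8 kcal/mol, which counts as about the same, both in electronic energy in the gas phase. Turn to the next functional on the list: set against B3LYP-D3(BJ)/def2-SVP, ωB97X-D/def2-SVP//B3LYP-D3(BJ)/def2-SVP raises the barrier, counted from the separated molecules, by 3.9 kcal/mol, both in electronic energy in the gas phase.

Last comes the surrounding medium, with two solvents, each in two continuum models. Take the first solvent. Going from the gas phase to a conductor-like polarizable continuum model of acetonitrile at B3LYP-D3(BJ)/def2-SVP, in electronic energy, raises the barrier, counted from the separated molecules, by 2.9 kcal/mol. Its second model tells you this: going from the gas phase to the SMD (solvation model based on density) continuum model of acetonitrile at B3LYP-D3(BJ)/def2-SVP, in electronic energy, raises the barrier, counted from the separated molecules, by 2.0 kcal/mol. Now the other solvent. Going from the gas phase to a conductor-like polarizable continuum model of toluene at B3LYP-D3(BJ)/def2-SVP, in electronic energy, raises the barrier, counted from the separated molecules, by 1.5 kcal/mol. Its second model gives the companion figure: going from the gas phase to the SMD (solvation model based on density) continuum model of toluene at B3LYP-D3(BJ)/def2-SVP, in electronic energy, raises the barrier, counted from the separated molecules, by 1.3 kcal/mol.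

Where does the step lead? It leads to the five-membered ring of `C[C@H](Br)[C@H:3]1[O:1][N:4]=[C:5](Cl)[O:7]1`, with the chlorine still on C5. The path has a reaction energy in electronic energy between the minima at the two ends of the path at B3LYP-D3(BJ)/def2-SVP in the gas phase that comes to -32.9 kcal/mol. It also has a reaction energy in electronic energy between the minima at the two ends of the path at ωB97M-V/def2-TZVP//B3LYP-D3(BJ)/def2-SVP in the gas phase that comes to -42.9 kcal/mol.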